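The forecaster's first thought fell on the reaction as drawn, `C=C1CCC(=O)[C@@]2(C)CC[C@H](C(C)(C)[OH:4])C[C@H]12.CC(C)[C:9](=O)[n+:6]1ccc(N2CCCC2)cc1.CC(C)C(=O)[O-:7]>>C=C1CCC(=O)[C@@]2(C)CC[C@H](C(C)(C)[O:4][C:9](=O)C(C)C)C[C@H]12.CC(C)C(=O)[OH:7].c1c[n:6]ccc1N1CCCC1`. As drawn, the step is an acyl transfer from an acyl pyridinium ion to an alcohol, with a carboxylate taking the proton. The forecaster was given the structures, the changing bonds, the method and the questions, and no number. In the drawing the substrate carries a tertiary hydroxyl group, with O4 on a carbon that bears two methyl groups. In the isobutyryl pyrrolidinopyridinium the carbonyl carbon C9 is bonded to the ring nitrogen N6, which bears the formal positive charge. The isobutyrate bears its formal negative charge on O7. Between the two sides O4-C9 and H4-O7 form, while C9-N6 and O4-H4 break.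

The forecaster pictured O4 attacking C9 as O7 removed H4. It expected a tight contact ion pair in the gas phase, and it reasoned that part of this electrostatic stabilisation would have to be given up at a cost to the barrier. The acyl pyridinium ion should be a highly activated electrophile. Charge annihilation should make the step strongly favourable overall. The pyrrolidino group should make the cation more stable and somewhat less electrophilic. The tertiary carbinol centre and the branched isobutyryl group should add a cost compared with a simple primary alcohol. The forecaster judged these effects against one another and guessed a single figure for the barrier.

The forecaster reasoned that a neutral tertiary alcohol would be a poor nucleophile, so that substantial alkoxide character would have to develop before O4 could bond firmly to C9. A carboxylate should also be a reasonably strong base in the gas phase. It therefore expected H4 to be past its midpoint at the saddle point, closer to O7 than to O4 and clearly shared. The forecaster guessed a length for H4-O7 and another for O4-H4.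

Both energies and geometries stem from a neural network potential, OrbMol v2. The potential was built to copy ωB97M-V/def2-TZVPD. A small network taught on similar steps at the potential's target DFT level corrected each electronic energy. Numbers mean gas-phase electronic energy, counted from the reactant-side minimum; at the reactant end the molecules form one complex. The calculation returns a barrier that comes to 10.9 kcal/mol. The blind guess of 14.0 kcal/mol for the barrier ended up 3.1 kcal/mol too high. For the step as a whole the computed value is a reaction energy of -14.3 kcal/mol between the path's two minima, with the products still together as one complex. A single conformer and arrangement of the partners was followed, and a lower one is not ruled out.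

The Wiberg bond orders were taken from GFN2-xTB. The atoms around C9 are the place to begin. The saddle point has O4-C9 with a bond order of 0.43 in the transition structure and C9-N6 with a bond order of 0.77. For O4-C9 the geometry shows O4-C9 at 1.86 Å in the transition state, set against an O4-C9 distance of 1.36 Å at the path's end. For C9-N6 the structures show C9-N6 of length 1.48 Å at the start of the path, set against a C9-N6 distance of 1.56 Å in the transition state.

Attention then turns to H4. The optimised saddle point has H4-O7 with a bond order of 0.52 and O4-H4 with a bond order of 0.30. For H4-O7 the product shows H4-O7 at 0.98 Å at the product end of the path, and the saddle point shows an H4-O7 distance of 1.14 Å at the saddle. The guess of 1.13 Å for H4-O7 lay 0.01 Å too short. For O4-H4 the reactant shows O4-H4 measuring 1.00 Å at the path's start, and the saddle point shows O4-H4 measuring 1.30 Å in the transition structure. The forecast of 1.32 Å for O4-H4 ended up 0.02 Å too long. The electronic energies include no zero-point energy, and a hydrogen moves in this step. The path ends with the pyridine off the carbon, and a shallow adduct in between cannot be ruled out at the reference level.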